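In the nitrone `C=C/[CH:6]=[N+:8](/C)[O-:5]`, the carbon C6 carries a vinyl group and one hydrogen and is joined by a double bond to N8. N8 carries a methyl group and a formal positive charge, and its third neighbour is O5, which carries a formal negative charge. In the imine `FC(F)(F)[N:4]=[CH2:2]`, C2 is a methylene end with two hydrogens, joined by a double bond to N4, and N4 carries a trifluoromethyl group. The whole step is drawn as `C=C/[CH:6]=[N+:8](/C)[O-:5].FC(F)(F)[N:4]=[CH2:2]>>C=C[C@H:6]1[N:8](C)[O:5][CH2:2][N:4]1C(F)(F)F`. The step drawn here, read from left to right, is a 1,3-dipolar cycloaddition of a nitrone to an imine. The nitrone brings three reacting atoms, C6, N8 and O5, and the imine brings two, N4 and C2. Two bonds form between the molecules. The new bond C6-N4 joins the carbon bearing the vinyl group to the nitrogen bearing the trifluoromethyl group, and the new bond O5-C2 joins the negatively charged oxygen to the methylene carbon. C6-N8 drops to a single bond, and N4-C2 drops to a single bond. N8-O5 is drawn as a single bond on both sides of the arrow. At the saddle point the reacting atoms form a ring of five atoms, and the transition state is endo. The product `C=C[C@H:6]1[N:8](C)[O:5][CH2:2][N:4]1C(F)(F)F` holds a new five-membered ring of two carbons, two nitrogens and one oxygen, and it carries no formal charges. C6 is now a stereocentre, bearing the vinyl group and one hydrogen between its two ring nitrogens, and the vinyl double bond stands outside the ring as it was drawn in the nitrone. On geometries from B3LYP-D3(BJ)/def2-SVP throughout: electronic energies in the gas phase, with barriers from the separated molecules. From B3LYP/def2-SVP to B3LYP-D3(BJ)/def2-SVP this step's barrier goes from 9.9 kcal/mol to 2.7 kcal/mol: by -7.2 kcal/mol. The 47 steps of its class computed alike show -8.0 kcal/mol in the median for that change, eight of ten between -8.9 kcal/mol and -6.7 kcal/mol: this step lies inside that span. The barrier at B3LYP/def2-SVP with the class's median added came within 1.3 kcal/mol of the barrier at B3LYP-D3(BJ)/def2-SVP in eight of ten or more of these steps: allow for as much on a next step of the class. On this step itself 9.9 kcal/mol with the median added gives 1.9 kcal/mol, 0.8 kcal/mol from the 2.7 kcal/mol at B3LYP-D3(BJ)/def2-SVP: within that allowance; with nothing added the two barriers lie 7.2 kcal/mol apart; this step is itself among the 47 steps counted.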